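What bonds change in the step `[CH:1]#[N+:4][NH-:2].C[C:8]([N+](=O)[O-])=[CH2:3]>>C[C@@:8]1([N+](=O)[O-])[NH:2][N:4]=[CH:1][CH2:3]1`, and where does its barrier stand among the steps of its class?

The carbon end of `[CH:1]#[N+:4][NH-:2]`, C1, bears one hydrogen and is joined to N4 by a triple bond; N4 carries a formal positive charge, and its other neighbour, N2, carries a formal negative charge and one hydrogen. In `[CH2:3]=[C:8](C)[N+](=O)[O-]` the double bond runs from C3, a methylene end with two hydrogens, to C8, which bears a methyl group and a nitro group.

The step drawn here, read from left to right, is a 1,3-dipolar cycloaddition of a nitrile imine to an alkene.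

The chain C1, N4, N2 has two ends, and each of them meets one end of the double bond between C3 and C8. Two bonds form: C1-C3 joins the carbon end of the chain to the methylene end of the alkene, and N2-C8 joins the negatively charged nitrogen to the carbon that bears the methyl and nitro groups. C1-N4 drops to a double bond, and C3-C8 drops to a single bond. No bond to hydrogen changes, and neither the methyl group nor the nitro group changes a bond. At the transition state the reacting atoms form a ring of five atoms.

The product `C[C@:8]1([N+](=O)[O-])[CH2:3][CH:1]=[N:4][NH:2]1` holds a new five-membered ring of C1, C3, C8, N2 and N4. In it C1 bears one hydrogen, C3 is a ring methylene, and C8 keeps its methyl and nitro groups. The formal charges on N4 and N2 are gone, and N2 keeps its hydrogen.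

Gas phase, electronic energies, barriers from the complex of the two partners; the geometries come from B3LYP-D3(BJ)/def2-SVP. From the separated molecules this step's barrier at M06-2X/def2-TZVP reads 3.3 kcal/mol; they first bind to a complex 5.7 kcal/mol below them, and from that complex the barriers here are counted. The barrier of this step: 9.0 kcal/mol at M06-2X/def2-TZVP; 8.5 kcal/mol at ωB97M-V/def2-TZVP; the move, -0.5 kcal/mol. In its class, 285 steps computed alike, the same change comes to -1.0 kcal/mol in the median and to between -1.4 kcal/mol and -0.5 kcal/mol in eight of ten: this step lies at the upper edge of that span. The barrier at M06-2X/def2-TZVP with the class's median added came within 0.5 kcal/mol of the barrier at ωB97M-V/def2-TZVP in eight of ten or more of these steps: allow for as much on a next step of the class. For this step too the sum came within the allowance: 8.0 kcal/mol, 0.5 kcal/mol from its barrier at ωB97M-V/def2-TZVP; with nothing added the two barriers lie 0.5 kcal/mol apart; this step is itself among the 285 steps counted.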